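The forecaster saw only the drawn structures, the list of changing bonds, the level and the medium; no energy, length or bond order was available to it. The step is `[H]/N=[C:5]([C:9](NC)=[NH:4])\[CH:6]=N\[H]>>[H]/N=[C:5]1\[NH:4][C:9]1(NC)/[CH:6]=N/[H]`. In the reactant `[H]/N=[CH:6]/[C:5](=N\[H])[C:9](=[NH:4])NC`, C5 is bonded to both C6 and C9, and C9 is doubly bonded to N4. In the product `[H]/N=[C:5]1\[NH:4][C:9]1(/[CH:6]=N/[H])NC`, C5, N4 and C9 make up a three-membered ring, and C6 is attached to C9. Two bonds are new, and one is gone: C9-C6 forms, C5-N4 forms, and C5-C6 breaks. At the saddle point the reacting atoms C5, C6, C9 and N4 form a ring of four atoms.

The forecaster reasoned that the product gives up the conjugation of the open chain and must also pay for a small ring with an exocyclic double bond. It reasoned that the product should therefore lie well above the reactant, and that the transition state should be late. The forecaster argued that moving a carbon group from one carbon to its neighbour would be costly in itself, since the migrating carbon has no lone pair with which it could bridge. It thought that attack of N4 on C5 would offer some help, and that the methylamino group on C9 would assist the arrival of C6. On the geometry, the forecaster pictured C6 bridging both carbons, and it expected C5-C6 to be strongly stretched and C9-C6 to be somewhat longer still.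

The geometry of the saddle point comes before the energies. The calculation gives lengths of 1.82 Å for C9-C6 and 2.36 Å for C5-N4 and 2.08 Å for C5-C6 at the transition state. For the electronic picture, charges are IAO charges and bond orders are Wiberg bond orders in the IAO basis, at B3LYP-D3(BJ)/def2-SVP on the data set's geometries. The calculation gives a C9-C6 bond order of 0.49 at the transition state, a C5-N4 bond order of 0.24 and a C5-C6 bond order of 0.31. For the fourth bond of the ring the calculation gives a C9-N4 bond order of 1.32. On how far each bond has come: C9-C6 stands at 49% of its change in bond order, C5-N4 stands at 20% of its change in bond order, and C5-C6 stands at 69% of its change in bond order. For the ring closure against the migration, at the transition state, C9-C6 is further along than C5-N4, and at the transition state, C5-C6 is further along than C5-N4. As an average, the three forming and breaking bonds have made 46% of their change in bond order on average at the transition state, and the calculation gives a synchronicity of 0.71 at the transition state.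

The energies need a convention: barriers are counted from the reactant as the data set optimised it on its own; unless something else is named they are given in electronic energy, in the gas phase, at B3LYP-D3/TZVP. The energies are the RGD1 data set's own, at B3LYP-D3/TZVP; the set assigned the saddle point to this reaction with a trained classifier and reports no path followed from it at a DFT level; bond orders and charges are ours, at B3LYP-D3(BJ)/def2-SVP on the data set's geometries. For the forward step the calculation gives a barrier of 89.1 kcal/mol in electronic energy at B3LYP-D3/TZVP in the gas phase (above the reactant as the data set optimised it on its own). Between the two sides it gives a reaction energy of 32.5 kcal/mol in electronic energy at B3LYP-D3/TZVP in the gas phase (between the molecules of the two sides, each as the data set optimised it on its own). For the way back it gives a 56.7 kcal/mol reverse barrier in electronic energy at B3LYP-D3/TZVP in the gas phase (above the product as the data set optimised it on its own).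

The verdicts are taken item by item. On the height of the barrier, the blind forecast of 55.0 kcal/mol for the barrier in electronic energy at B3LYP-D3/TZVP in the gas phase (above the reactant as the data set optimised it on its own) came out 34.1 kcal/mol too low. On the position of the saddle point, the blind forecast that the transition state would be late does not hold: the saddle point is central. On the forming carbon-carbon bond, the blind forecast of 2.15 Å for C9-C6 at the transition state came out 0.33 Å too long. On the breaking carbon-carbon bond, the forecast of 2.05 Å for C5-C6 came out 0.03 Å too short, which counts as a hit.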